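Student: How close can somebody come to the barrier and the forming-bond lengths of this cycloaddition from the drawn structures alone?

Let us begin with what the forecaster had in hand. It saw the two reactants, the product, the list of bonds that change, the method and the medium. It saw no energy, no distance and no bond order. The reaction is `C[C:5](=[CH2:2])/[CH:6]=[CH:3]/C.COC(=O)[CH:9]=[CH2:1]>>COC(=O)[C@H:9]1[CH2:2][C:5](C)=[CH:6][C@H:3](C)[CH2:1]1`, and partner A is `[CH2:2]=[C:5](C)/[CH:6]=[CH:3]/C`, which bears C2, C3, C5 and C6, and partner B is `[CH2:1]=[CH:9]C(=O)OC`, which bears C1 and C9. From the drawing anyone can read the bookkeeping. C2-C9 forms and C3-C1 forms, so a six-membered ring closes. C5-C6 rises to a double bond. C2-C5 drops to a single bond, C6-C3 drops to a single bond, and C9-C1 drops to a single bond. C5 and C3 each carry a methyl group, C9 carries the ester group, and C2 and C1 are methylene ends.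

Now the reasoning. The forecaster reasoned that the ester group is the only activating group on the two-carbon unit. It expected the two methyl groups to make the four-carbon unit a better donor. The forecaster judged the pairing of the termini in this orientation to be short of the best electronic match, so the barrier should sit somewhat above that of the best-matched orientation. The exo arrangement and the s-cis orientation of the ester carbonyl against the C9-C1 double bond were each expected to cost a little as well. On the two new bonds, the forecaster argued that the acceptor orbital should be biggest on the acrylate carbon without the ester group. It therefore expected C3-C1 to be the shorter of the two forming bonds and C2-C9 the longer. The forecaster thought that both would still be long beside a finished single bond, and it expected the transition state to lie early.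

Then the calculation, starting with geometry. The reacting atoms form a ring of six atoms at an exo saddle point, with the ester carbonyl s-cis to the C9-C1 bond, and the path has a single stage. The optimised structure has a C2-C9 distance of 2.37 Å at the transition state. The forecast of 2.40 Å for C2-C9 is 0.03 Å longer than the calculated value and counts as a hit. At the other end of the ring stands a C3-C1 distance of 2.13 Å. For this second contact, the forecast of 2.20 Å for C3-C1 is 0.07 Å longer than the calculated value and counts as a hit.

How far have the bonds come? A convention is needed here: bond orders are Wiberg bond orders in the IAO basis and charges are IAO charges, at B3LYP-D3(BJ)/def2-SVP. By that measure C2-C9 has covered 30% of the way to its product bond order at the transition state, and C3-C1 has covered 42% of the way to its product bond order. As to where the saddle point lies along the path, the blind forecast that the transition state would be early holds: this is an early transition state.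

The height remains. Throughout, energies are given in electronic energy at ωB97M-V/def2-TZVP//B3LYP-D3(BJ)/def2-SVP in the gas phase, unless something else is named, and a barrier is counted from the separated molecules. The climb comes out as a barrier in electronic energy above the separated molecules at ωB97M-V/def2-TZVP//B3LYP-D3(BJ)/def2-SVP in the gas phase that comes to 18.4 kcal/mol. On that height, the blind forecast of 18.5 kcal/mol for the barrier in electronic energy above the separated molecules at ωB97M-V/def2-TZVP//B3LYP-D3(BJ)/def2-SVP in the gas phase lies 0.1 kcal/mol over the calculated value and counts as a hit.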